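Problem. Take the step `[H]/N=N\[C:6](=O)[CH2:4][C:9](=O)[OH:1]>>O=[C:9]=[CH2:4].[H]/N=N\[C:6](=O)[OH:1]`. How high is the barrier above the reactant, and what are the C6-O1, C4-C6 and C9-O1 distances at the transition state? Give the answer in the following convention. The RGD1 data set reports no path followed from this saddle point at a DFT level; it assigned the saddle point to this reaction with a trained classifier. The saddle point and the energies are the set's: electronic energies at B3LYP-D3/TZVP in the gas phase, each side as the set optimised it, each molecule on its own. Ours, at B3LYP-D3(BJ)/def2-SVP on the set's geometries, are the bond orders (Wiberg, IAO basis) and the IAO charges.

I read the reactant. C4 is a methylene carbon between two carbonyl carbons. C6 carries the diazene nitrogen. C9 belongs to the acid group and holds the hydroxyl oxygen O1. Now the products. One is a ketene made of C4 and C9. The other has O1 on C6.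

That fixes my bond list. C6-O1 forms. C4-C6 breaks. C9-O1 breaks. The hydroxyl group changes carbons with its hydrogen attached.

What shape does the transition state have? The reacting atoms O1, C6, C4 and C9 form a ring of four atoms.

How are the three bonds stretched in that ring? The optimised saddle point shows lengths of 1.58 Å for C6-O1 and 1.62 Å for C4-C6 and 2.06 Å for C9-O1 at the transition state.

Which of the two breaking bonds has changed further? I turn to the bond orders: the bond order of C9-O1 at the transition state, 0.26, is smaller than that of C4-C6, 0.77. In shares of change, C9-O1 has made 77% of its change in bond order at the transition state, and C4-C6 has made 18% of its change in bond order.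

And the forming bond? Here C6-O1 has made 58% of its change in bond order.

Where does the saddle point sit overall? Computed, the three forming and breaking bonds have made 51% of their change in bond order on average, and the transition state is central.

How high is the climb? The calculation finds a 55.8 kcal/mol barrier above the reactant.

What does the step cost overall? I note a 26.5 kcal/mol reaction energy.

And the way back? It has a reverse barrier of 29.3 kcal/mol above the separate products.

Answer: a barrier of 55.8 kcal/mol above the reactant at B3LYP-D3/TZVP; C6-O1 at 1.58 Å and C4-C6 at 1.62 Å and C9-O1 at 2.06 Å at the transition state.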